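`C[Si](C)(C)/[CH:2]=[CH:8]/[CH2:9][B:3](Cl)Cl>>C[Si](C)(C)[C@H:2]([CH:8]=[CH2:9])[B:3](Cl)Cl`

`N#Cc1cccc(/[CH:2]=[CH:8]/[CH2:9][B:3](Cl)Cl)c1>>N#Cc1cccc([C@H:2]([CH:8]=[CH2:9])[B:3](Cl)Cl)c1`

Read from left to right, both reactions drawn here are of one class: each is a 1,3-borotropic shift of an allylboron compound.

Both the trimethylsilyl member and the 3-cyanophenyl member are built on one core: a chain of three carbons, C2, C8 and C9, with a double bond between C2 and C8 and a methylene end at C9. That methylene carbon carries the boron atom B3, and B3 bears two chlorine atoms, which stay on it from reactant to product. In both reactions the bond B3-C2 forms and the bond B3-C9 breaks. C8-C2 drops to a single bond, and C9-C8 rises to a double bond.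

The one group that is changed sits directly on C2, the atom that receives the boron. In the trimethylsilyl member, C2 is bonded to a silicon atom carrying three methyl groups. In the 3-cyanophenyl member, C2 is bonded to a carbon of a benzene ring, and the cyano group stands at the meta position of that ring, away from the reacting atoms. In each product, C2 carries a hydrogen, B3 with its two chlorines, the changed group, and a vinyl group made up of C8 and C9, with C9 now the terminal methylene.

Both members' barriers are counted from the reactant at its lowest located minimum; two barriers that lie 1.0 kcal/mol or less apart count as too close to call; the energies in both media rest on the geometries optimised in the gas phase; every barrier below is an electronic energy at B3LYP-D3(BJ)/def2-SVP.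

For the trimethylsilyl member the barrier in the gas phase is 21.2 kcal/mol, for the 3-cyanophenyl member it is 26.2 kcal/mol; the gap is 5.0 kcal/mol, and the lower barrier is the trimethylsilyl member's.

The trimethylsilyl member's barrier stands at 18.4 kcal/mol and the 3-cyanophenyl member's at 23.3 kcal/mol in a conductor-like polarizable continuum model of acetonitrile, a gap of 4.9 kcal/mol with the trimethylsilyl member as the lower.

The change from the gas phase to the conductor-like model of acetonitrile moves the trimethylsilyl member's barrier by -2.8 kcal/mol and the 3-cyanophenyl member's by -2.9 kcal/mol; the 3-cyanophenyl member's barrier less the trimethylsilyl member's makes a gap of +5.0 kcal/mol before the change and of +4.9 kcal/mol after, a move of 0.1 kcal/mol.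

Taking the counted pairs of the class together, 90 pairs of 91 reactions, barriers move by 0.5 kcal/mol in the median, gaps by 0.2 kcal/mol, each taken without its sign; in eight of ten pairs the gap moves by 0.4 kcal/mol at most; where the gap is called in the gas phase, in 56 pairs, the order holds in the conductor-like model of acetonitrile in 54, turns in none and is too close to call in 2; this pair is one of those counted.

For a further pair of this class, carry the gap over from the gas phase to the conductor-like model of acetonitrile unchanged and allow 0.4 kcal/mol, which covers eight cases of ten; the barriers themselves move at least twice as far: 0.5 kcal/mol in the median against 0.2 kcal/mol; these numbers are on the change of medium alone, not on how true the continuum model is.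

This pair's gap moves by 0.1 kcal/mol, within the allowance of 0.4 kcal/mol; the order of the two holds, with the trimethylsilyl member the lower in the gas phase as in the conductor-like model of acetonitrile.

How often such an estimate holds was counted on some computed cases of the class; for further cases it may hold less often.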